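`Br[C:5]#[N+:4][O-:6].COC[C:9](C)=[S:3]`

Which bonds have to be made and which broken, among C5, N4, O6, S3 and C9, to get from one side of this step to the other? The step as drawn is `Br[C:5]#[N+:4][O-:6].COC[C:9](C)=[S:3]>>COC[C@:9]1(C)[O:6][N:4]=[C:5](Br)[S:3]1`. The step drawn here, read from left to right, is a 1,3-dipolar cycloaddition of a nitrile oxide to a thiocarbonyl group.

On the left stands bromonitrile oxide, `[O-:6][N+:4]#[C:5]Br`, a short chain with bromine on C5, a triple bond from C5 to N4, a formal plus charge on N4 and a formal minus charge on O6. Its partner is the thioketone `COC[C:9](C)=[S:3]`, whose C9 carries a double bond to S3, a methyl group and a methoxymethyl group. On the right stands one molecule, `COC[C@:9]1(C)[O:6][N:4]=[C:5](Br)[S:3]1`, a five-membered ring built from C9, O6, N4, C5 and S3. Two bonds form: C5-S3 joins the carbon end of the nitrile oxide to the sulfur of the thioketone, and O6-C9 joins its oxygen end to the thioketone carbon. No bond breaks outright. C5-N4, a triple bond in the nitrile oxide, is a double bond in the product, and S3-C9 drops to a single bond. Neither N4 nor O6 carries a formal charge in the product. C9 ends up with four different partners, O6, S3, the methyl group and the methoxymethyl group, and its configuration is drawn.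

All energies are electronic energies in the gas phase; one set of geometries, optimised at B3LYP-D3(BJ)/def2-SVP, serves both levels; each reaction energy is taken between the separate, relaxed molecules of the two sides. At B3LYP/def2-SVP this step's reaction energy is -40.6 kcal/mol; at B3LYP-D3(BJ)/def2-SVP it is -47.5 kcal/mol, a shift of -6.9 kcal/mol. For this class (71 counted steps), shifts run from -7.9 kcal/mol to -5.3 kcal/mol in eight cases of ten, with a median of -6.8 kcal/mol; this step is among those counted and lies inside that span. With a further step of this class in hand, take 6.8 kcal/mol off its reaction energy at B3LYP/def2-SVP to estimate the one at B3LYP-D3(BJ)/def2-SVP; the margin is 1.5 kcal/mol, as far as that span reaches from the median; that margin is on the change of level alone. On this step: -40.6 kcal/mol less 6.8 kcal/mol gives -47.4 kcal/mol; the calculation at B3LYP-D3(BJ)/def2-SVP has -47.5 kcal/mol; 0.1 kcal/mol apart, inside the margin. On the same geometries the more reliable ωB97M-V/def2-TZVP gives this step a reaction energy of -55.0 kcal/mol.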